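`N#C[C:6]1=[C:10](C#N)[C@@H:5]2[CH2:7][CH2:4][C@H:11]1[CH:9]=[C:3]2C1CC1`

Two cyano groups sit on C6 and C10, the alkene carbons next to the reacting atoms C11 and C5, in the step drawn as `N#C[C:6]1=[C:10](C#N)[C@@H:5]2[CH2:7][CH2:4][C@H:11]1[CH:9]=[C:3]2C1CC1>>N#C[c:6]1[c:10](C#N)[cH:5][c:3](C2CC2)[cH:9][cH:11]1.[CH2:7]=[CH2:4]`. The step drawn here, read from left to right, is a retro-Diels-Alder loss of an alkene from a bicyclooctadiene to an arene.

The reactant, `N#C[C:10]1=[C:6](C#N)[C@@H:11]2[CH:9]=[C:3](C3CC3)[C@H:5]1[CH2:7][CH2:4]2`, is a bicyclic diene whose two bridgehead carbons, C5 and C11, each carry one hydrogen and are linked by three bridges of two carbons each. One bridge is the double bond between C10 and C6, which bear the cyano groups; C10 is attached to C5, and C6 to C11. Another bridge is the double bond between C9 and C3: C3 is attached to C5 and carries a cyclopropyl group, while C9 is attached to C11 and carries one hydrogen. The remaining bridge consists of the two methylene carbons C7 and C4, with C7 attached to C5 and C4 attached to C11.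

The product side holds two molecules. One is `N#C[c:6]1[cH:11][cH:9][c:3](C2CC2)[cH:5][c:10]1C#N`, a benzene ring that runs C6, C10, C5, C3, C9, C11, with its cyano groups on the neighbouring carbons C6 and C10. The other is `[CH2:7]=[CH2:4]`, ethene, made up of C7 and C4. Two bonds break, C5-C7 and C11-C4, and the two-carbon unit leaves as a separate molecule. Between atoms that are unbonded in the reactant, no new bond appears. C4-C7 rises to a double bond. C5-C10, C5-C3, C6-C11 and C11-C9, single bonds in the reactant, gain double-bond character in the benzene ring. C10-C6 and C9-C3, the two double bonds of the reactant, are ring bonds of the arene in the product.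

Both levels are run on one set of geometries, from B3LYP-D3(BJ)/def2-SVP; reaction energies are differences between the separate, relaxed molecules of the two sides; electronic energies in the gas phase are used throughout. The reaction energy of this step is -3.8 kcal/mol at B3LYP/def2-SVP, 4.0 kcal/mol at B3LYP-D3(BJ)/def2-SVP; that is a shift of +7.8 kcal/mol; the two levels give the reaction energy opposite signs. Among the 149 steps counted for this class, the median shift is +8.0 kcal/mol, with eight of ten between +7.2 kcal/mol and +9.4 kcal/mol; among those counted, this step lies inside that span. For a further step of this class, add 8.0 kcal/mol to its reaction energy at B3LYP/def2-SVP to estimate the one at B3LYP-D3(BJ)/def2-SVP; the margin is 1.4 kcal/mol, that span's farthest reach from its median; what the margin covers is the shift's spread among the counted steps, not the error of either level. Worked on this step, -3.8 kcal/mol plus 8.0 kcal/mol makes 4.2 kcal/mol; the calculation at B3LYP-D3(BJ)/def2-SVP has 4.0 kcal/mol; the difference, 0.2 kcal/mol, is inside the margin.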